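In `C[C:6](=[O:3])[C:10](c1ccco1)=[C:9]=[O:8].[CH:4]#[CH:5]>>C[c:6]1[o:3][cH:4][cH:5][c:9](=[O:8])[c:10]1-c1ccco1`, a furan ring sits on C10, which is bonded to both C6 and the ketene carbon C9. A methyl group sits on C6, which also bears the carbonyl oxygen O3, and C9 carries the oxygen O8. The other partner is acetylene, whose carbons C4 and C5 each bear one hydrogen.

As drawn, from left to right, this step is a [4+2] cycloaddition of an alpha-oxoketene with an alkyne to a 4H-pyran-4-one.

Two bonds form, O3-C4 and C9-C5. As drawn, C6-C10 rises to a double bond, C4-C5 drops from a triple to a double bond, and O3-C6 and C10-C9 each drop to a single bond. The product `Cc1occc(=O)c1-c1ccco1` holds a six-membered ring bearing the methyl group and the furan ring.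

The forecaster reasoned that acetylene would be a sluggish partner because it was neither electron-rich nor electron-poor. The forecaster expected the furan ring to offer little help at the transition state. The forecaster thought the methyl group would hardly change the barrier. The forecaster argued that the reaction energy would be negative because a triple bond and a cumulated double bond were traded for two single bonds. The product should also gain a conjugated ring.

Unless something else is named, an energy here is an electronic energy at ωB97M-V/def2-TZVP on geometries from B3LYP-D3(BJ)/def2-SVP in the gas phase, and a barrier is counted from the separated molecules. For this saddle point, the calculation finds a barrier of 23.3 kcal/mol in electronic energy above the separated molecules at ωB97M-V/def2-TZVP//B3LYP-D3(BJ)/def2-SVP in the gas phase. The blind forecast of 27.0 kcal/mol for the barrier in electronic energy above the separated molecules at ωB97M-V/def2-TZVP//B3LYP-D3(BJ)/def2-SVP in the gas phase lies 3.7 kcal/mol over the calculated value.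

That value is one of several for the same saddle point. With zero-point energy included, the climb comes out as a barrier of 24.5 kcal/mol in electronic energy with zero-point energy above the separated molecules at ωB97M-V/def2-TZVP//B3LYP-D3(BJ)/def2-SVP in the gas phase. The enthalpy of activation is the difference in enthalpy between the saddle point and the separated molecules. Here the calculation gives a barrier of 23.5 kcal/mol in enthalpy above the separated molecules at ωB97M-V/def2-TZVP//B3LYP-D3(BJ)/def2-SVP in the gas phase. Next in the sequence comes a barrier of 34.8 kcal/mol in free energy (harmonic, 1 atm) above the separated molecules at ωB97M-V/def2-TZVP//B3LYP-D3(BJ)/def2-SVP in the gas phase. Treating the low modes separately yields a barrier of 35.0 kcal/mol in free energy (low modes after Grimme, 1 atm) above the separated molecules at ωB97M-V/def2-TZVP//B3LYP-D3(BJ)/def2-SVP in the gas phase. The other standard state brings a barrier of 32.9 kcal/mol in free energy (harmonic, 1 M) above the separated molecules at ωB97M-V/def2-TZVP//B3LYP-D3(BJ)/def2-SVP in the gas phase. With both choices applied, the saddle point stands at a barrier of 33.1 kcal/mol in free energy (low modes after Grimme, 1 M) above the separated molecules at ωB97M-V/def2-TZVP//B3LYP-D3(BJ)/def2-SVP in the gas phase.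

The structures can also stay fixed while the electronic energy is evaluated anew. Keeping the structures of the saddle point and of the minima on both sides as B3LYP-D3(BJ)/def2-SVP gave them, the barrier in electronic energy above the separated molecules in the gas phase is 17.5 kcal/mol at B3LYP-D3(BJ)/def2-SVP, 20.3 kcal/mol at B3LYP-D3(BJ)/def2-TZVP, 24.8 kcal/mol at M06-2X/def2-TZVP, 21.4 kcal/mol at ωB97X-D/def2-SVP and 23.3 kcal/mol at ωB97M-V/def2-TZVP. Within one functional, set against B3LYP-D3(BJ)/def2-SVP, B3LYP-D3(BJ)/def2-TZVP//B3LYP-D3(BJ)/def2-SVP raises the barrier, counted from the separated molecules, by 2.8 kcal/mol, both in electronic energy in the gas phase. On the same basis set, set against B3LYP-D3(BJ)/def2-SVP, ωB97X-D/def2-SVP//B3LYP-D3(BJ)/def2-SVP raises the barrier, counted from the separated molecules, by 3.9 kcal/mol, both in electronic energy in the gas phase. Finally, set against B3LYP-D3(BJ)/def2-SVP, M06-2X/def2-TZVP//B3LYP-D3(BJ)/def2-SVP raises the barrier, counted from the separated molecules, by 7.3 kcal/mol, both in electronic energy in the gas phase.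

The step leads to the product ring. The path ends with a -55.4 kcal/mol reaction energy in electronic energy between the minima at the two ends of the path at ωB97M-V/def2-TZVP//B3LYP-D3(BJ)/def2-SVP in the gas phase. The geometry's own level yields a -60.5 kcal/mol reaction energy in electronic energy between the minima at the two ends of the path at B3LYP-D3(BJ)/def2-SVP in the gas phase. The step has a -59.5 kcal/mol reaction energy in electronic energy between the separate, relaxed molecules of the two sides at ωB97M-V/def2-TZVP//B3LYP-D3(BJ)/def2-SVP in the gas phase. The blind forecast of -52.0 kcal/mol for the reaction energy in electronic energy between the separate, relaxed molecules of the two sides at ωB97M-V/def2-TZVP//B3LYP-D3(BJ)/def2-SVP in the gas phase lies 7.5 kcal/mol over the calculated value.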